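What could a forecaster see, and what stayed hidden? The structures were visible, along with the bonds that change: `CC(C)[S@:1]([S:8][CH3:2])=[O:5]>>[CH2:2]=[S:8].CC(C)[S:1][OH:5]`. Every energy, every length and every bond order stayed hidden. As drawn, from left to right, this step is a syn elimination of a thiosulfinate over five centres, giving a thiocarbonyl compound and a sulfenic acid.

What can the drawing itself tell us? S1 carries the isopropyl group and the oxygen O5, and it is joined to S8. S8 carries the methyl carbon C2, and H2 is one of the hydrogens on that carbon. H2 has to leave C2 for O5, and the S8-S1 bond breaks. C2-S8 rises to a double bond, while S1-O5 drops to a single bond. The reacting atoms O5, S1, S8, C2 and H2 make up a ring of five atoms at the transition state.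

How high should such a step be? The forecaster reasoned that the sulfur-sulfur bond is weak and long and that it would give way easily. It reasoned that the ring would have ample room for the transfer. The forecaster thought the sulfinyl oxygen a reasonably basic acceptor. The forecaster judged the methyl hydrogens not especially acidic, which would keep the barrier from being very low. The forecaster concluded with one figure for the climb. For the hydrogen, the forecaster pictured a position roughly midway between carbon and oxygen, and it guessed a length for each of the two bonds. The forecaster reasoned that the other bond changes would be balanced, and it concluded that the transition state would be central.

Is there a single saddle point joining the two ends? The optimised structure has a single imaginary frequency of 984i cm-1. Along the path the bonds change in one stage. What moves in that mode? H2-O5 makes up 46% of the stretching of the three forming and breaking bonds in the imaginary mode, and H2-C2 makes up 54% of the stretching of the three forming and breaking bonds in the imaginary mode. S8-S1 makes up 0% of the stretching of the three forming and breaking bonds in the imaginary mode.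

The next thing to establish is the height of the climb. Energies are given in electronic energy at ωB97M-V/def2-TZVP//B3LYP-D3(BJ)/def2-SVP in the gas phase and a barrier is counted from the minimum at the reactant end of the path, unless something else is named. The calculation gives a barrier of 28.2 kcal/mol at ωB97M-V/def2-TZVP//B3LYP-D3(BJ)/def2-SVP in the gas phase, in electronic energy, above the minimum at the reactant end of the path. The blind forecast of 29.0 kcal/mol for the barrier in electronic energy above the minimum at the reactant end of the path at ωB97M-V/def2-TZVP//B3LYP-D3(BJ)/def2-SVP in the gas phase lies 0.8 kcal/mol over the calculated value and counts as a hit. And what separates the two ends of the step? Here the computed figure is a reaction energy of 23.4 kcal/mol at ωB97M-V/def2-TZVP//B3LYP-D3(BJ)/def2-SVP in the gas phase, in electronic energy, between the minima at the two ends of the path.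

Where does H2 stand at the saddle point? On the carbon side, the path opens with an H2-C2 distance of 1.11 Å at the reactant end of the path. The optimised saddle point has an H2-C2 distance of 1.44 Å at the transition state. The forecast of 1.38 Å for H2-C2 is 0.06 Å shorter than the calculated value and counts as a hit. On the oxygen side, the path closes with an H2-O5 distance of 0.99 Å at the product end of the path. The saddle point itself has an H2-O5 distance of 1.17 Å at the transition state. The forecast of 1.22 Å for H2-O5 is 0.05 Å longer than the calculated value and counts as a hit. And the sulfur-sulfur link? The structures show an S8-S1 distance of 2.25 Å at the reactant end of the path and an S8-S1 distance of 2.59 Å at the transition state.

Lengths alone leave open how far each bond has come, so a measure of bonding is needed. Bond orders are Wiberg bond orders in the IAO basis and charges are IAO charges, at B3LYP-D3(BJ)/def2-SVP. The saddle point carries an H2-O5 bond order of 0.51 at the transition state, an H2-C2 bond order of 0.38 and an S8-S1 bond order of 0.42. Beside these stand a C2-S8 bond order of 1.42 and an S1-O5 bond order of 1.08. What happens to the charge on the sulfinyl pair? The reactant end has S1 with a charge of 0.92 e at the reactant end of the path and O5 with a charge of -0.79 e. The saddle point has S1 with a charge of 0.63 e at the transition state and O5 with a charge of -0.64 e.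

Do the two bonds to the hydrogen keep pace? Along the path H2-C2 and H2-O5 change together, and at the transition state, H2-C2 and H2-O5 are about equally far along. Across the three forming and breaking bonds, the calculation has a synchronicity of 0.96 at the transition state. How far along is each of them? H2-O5 has made 62% of its change in bond order at the transition state, H2-C2 has made 63% of its change in bond order and S8-S1 has made 56% of its change in bond order. On average the three forming and breaking bonds stand at 60% of their change in bond order. The blind forecast that the transition state would be central does not hold: the transition state is late.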